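Two molecules meet here: an acrylate-type methyl ester with an ethyl group on its double bond, and a peracid made of an acetyl group and a hydroperoxy end. The reaction as drawn is `CC[C:3](C(=O)OC)=[CH2:8].C[C:1](=[O:10])[O:9][OH:2]>>CC[C@@:3]1(C(=O)OC)[CH2:8][O:2]1.C[C:1]([OH:10])=[O:9]`. Partner A is `[CH2:8]=[C:3](CC)C(=O)OC`, which bears C3 and C8, and partner B is `C[C:1](=[O:10])[O:9][OH:2]`, which bears C1, O2, H2, O9 and O10. An epoxide ring and acetic acid come out: C8-O2, C3-O2 and H2-O10 form, while O2-H2 and O2-O9 break. In the calculation, at either end of the path the molecules lie side by side in one complex.

Bond by bond, the Wiberg order (IAO basis, at B3LYP-D3(BJ)/def2-SVP) at the reactant end of the path, then at the transition state, then at the product end: C8-O2 0.00, 0.39, 0.93; C3-O2 0.00, 0.25, 0.89; H2-O10 0.08, 0.16, 0.76; O2-H2 0.78, 0.70, 0.08; O2-O9 0.98, 0.50, 0.00; O9-C1 1.10, 1.33, 1.78; C8-C3 1.86, 1.44, 0.97; C1-O10 1.73, 1.56, 1.10.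

Over the bonds that form or break (C8-O2, C3-O2, H2-O10, O2-H2 and O2-O9), and not over those that only change their order, the synchronicity at the transition state comes to 0.70; at 1 all of them would have gone through the same share of their change in bond order.

Atom by atom, the IAO charge, at B3LYP-D3(BJ)/def2-SVP, in e at the reactant end of the path, the transition state, the product end: C8 -0.27, -0.16, -0.06; C3 -0.03, 0.06, 0.16; O2 -0.33, -0.36, -0.39; H2 0.35, 0.34, 0.35; O9 -0.16, -0.34, -0.47; C1 0.52, 0.52, 0.53; O10 -0.46, -0.52, -0.49.

O9 is the peroxide oxygen bonded to the acetyl carbon, and in the drawn acetic acid it is the carbonyl oxygen. For the atoms of the peracid, the largest shift toward negative charge among the named atoms on the way to the transition state is O9's: 0.18 e. C8 is the methylene end of the alkene, the carbon away from the ester group and the ethyl group, and it ends up as the methylene carbon of the epoxide ring. On the alkene side, on the way to the transition state C8 has become more positive by 0.11 e: the largest such shift among the named atoms. The alkene carbons, the ethyl group and the ester group can also be counted as one molecule, and then partner A as a whole bears a net charge of +0.32 e at the transition state: it has given up that much negative charge to the other partner.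

Added up over the changing bonds that end at one atom, the Wiberg orders at the reactant end of the path, at the transition state and at the product end come to: O9 (O2-O9 and O9-C1): 2.08, 1.83, 1.78, at the transition state neither lowest nor highest by as much as 0.10; C8 (C8-O2 and C8-C3): 1.86, 1.83, 1.90, the same within 0.10 at all three.

For the oxygen transfer from the peracid to the alkene carbons, the computed path has a barrier of 24.4 kcal/mol in electronic energy above the separated molecules at ωB97M-V/def2-TZVP//B3LYP-D3(BJ)/def2-SVP in the gas phase.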